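`O=[N+]([O-])/[C:5](=[CH:7]/[CH:1]=[CH2:9])[CH:8]=[CH2:2]>>O=[N+]([O-])[C:5]1=[CH:8][CH2:2][CH2:9][CH:1]=[CH:7]1`

`CC(=O)c1ccc(/[C:5](=[CH:7]/[CH:1]=[CH2:9])[CH:8]=[CH2:2])cc1>>CC(=O)c1ccc([C:5]2=[CH:8][CH2:2][CH2:9][CH:1]=[CH:7]2)cc1`

Read from left to right, both reactions drawn here are of one class: each is a 6 pi electrocyclic ring closure.

The single change between the two structures is the group on C5. The nitro member carries a nitro group there, bonded through its nitrogen. The 4-acetylphenyl member carries a benzene ring there, with an acetyl group on the ring carbon opposite the point of attachment. The rest of the two starting materials is identical: an open chain of six carbons, running C2, C8, C5, C7, C1, C9, with three conjugated double bonds, C8-C2, C7-C5 and C9-C1.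

Ring closure works the same way in both reactions. The two chain ends join: C9-C2 forms, and that is the one new bond. No bond breaks outright. C8-C2 drops to a single bond, C7-C5 drops to a single bond, and C9-C1 drops to a single bond. C5-C8 rises to a double bond, and C1-C7 rises to a double bond.

So the changed group stands on one of the six chain atoms. C5 takes part in the shift of the double bonds, but it is no end of the new bond: C8 stands between it and C2, and C7 and C1 stand between it and C9.

Each product is a six-membered ring with two double bonds. The group stays on C5, in the ring, and C2 and C9 are now the two methylene carbons.

Which barrier is the lower is said only for gaps over 1.0 kcal/mol; one set of geometries, from the gas phase, serves both media; the two barriers have the same kind of zero: the reactant at its lowest located minimum; the kind of energy and the level stay the same throughout: electronic energy, at B3LYP-D3(BJ)/def2-SVP.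

In the gas phase the calculation gives 23.7 kcal/mol for the nitro member and 26.6 kcal/mol for the 4-acetylphenyl member; the nitro member's is the lower by 2.9 kcal/mol.

In a conductor-like polarizable continuum model of acetonitrile one finds a barrier of 23.3 kcal/mol for the nitro member and of 26.5 kcal/mol for the 4-acetylphenyl member; the nitro member's is the lower by 3.2 kcal/mol.

The barriers move by -0.4 kcal/mol for the nitro member and by -0.1 kcal/mol for the 4-acetylphenyl member between the gas phase and the conductor-like model of acetonitrile; the 4-acetylphenyl member's barrier less the nitro member's makes a gap of +2.9 kcal/mol before the change and of +3.2 kcal/mol after, a move of 0.3 kcal/mol.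

With 146 pairs of 97 reactions of this class counted, the sizes of the moves have these medians: 0.2 kcal/mol for a barrier, 0.2 kcal/mol for a gap; for eight of ten gaps the move is 0.5 kcal/mol or less; of the 92 pairs whose gap is called in the gas phase, the order in the conductor-like model of acetonitrile is the same in 81, the reverse in none and too close to call in 11; this pair is one of those counted.

Turning to a further pair of the class, the gap in the conductor-like model of acetonitrile is estimated as the gap in the gas phase, plus or minus 0.5 kcal/mol in eight cases of ten; a single barrier moves no further here than a gap: 0.2 kcal/mol in the median against 0.2 kcal/mol; the 0.5 kcal/mol comes from the spread of the gaps' moves and says nothing of the error of the continuum model.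

With 0.3 kcal/mol, the move of this pair's gap lies within the allowance of 0.5 kcal/mol; the order of the two holds, with the nitro member the lower in the gas phase as in the conductor-like model of acetonitrile.

How often such an estimate holds was counted on some computed cases of the class; for further cases it may hold less often.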